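`O=C1CC[N+:4](=[CH2:8])[N-:1]1.C[CH:6]=[CH2:2]`

N1 bears the negative formal charge and sits in a five-membered ring, bonded to the carbonyl carbon and to N4. N4 bears the positive formal charge and is double-bonded to the exocyclic methylene carbon C8. In the alkene, C2 is the terminal methylene carbon and C6 carries the methyl group. The step as drawn is `O=C1CC[N+:4](=[CH2:8])[N-:1]1.C[CH:6]=[CH2:2]>>C[C@@H:6]1[N:1]2C(=O)CC[N:4]2[CH2:8][CH2:2]1`. As drawn, from left to right, this step is a 1,3-dipolar cycloaddition of an azomethine imine to an alkene. C8-C2 forms, and N1-C6 forms. C8-N4 drops to a single bond, and C2-C6 drops to a single bond. The product as drawn is neutral and holds two five-membered rings that share both nitrogens.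

From these structures one would expect the ring carbonyl to delocalize the lone pair of the anionic nitrogen and reduce its reactivity. The forecaster reasoned that the weakly donating methyl group would offer little electronic help. The forecaster concluded that the reaction would be no very fast one. For the overall energy, the forecaster expected a strongly exothermic step, since new single bonds would replace two double bonds and the formal charges would be neutralized. The forecaster thought that the loss of dipole stabilization would temper this somewhat.

For the energies that now enter, unless something else is named, barriers are counted from the separated molecules and given in electronic energy, in the gas phase, at ωB97M-V/def2-TZVP//B3LYP-D3(BJ)/def2-SVP. The path computed for this step runs through the endo saddle point, though the exo one is lower in energy. The calculation arrives at a barrier of 10.1 kcal/mol above the separated molecules, in electronic energy at ωB97M-V/def2-TZVP//B3LYP-D3(BJ)/def2-SVP in the gas phase. The blind forecast of 18.0 kcal/mol for the barrier in electronic energy above the separated molecules at ωB97M-V/def2-TZVP//B3LYP-D3(BJ)/def2-SVP in the gas phase lies 7.9 kcal/mol over the calculated value.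

The same saddle point also stands at a barrier of 16.2 kcal/mol above the complex of the two partners, in electronic energy at ωB97M-V/def2-TZVP//B3LYP-D3(BJ)/def2-SVP in the gas phase. Counted from the complex of the two partners the barrier in electronic energy at B3LYP-D3(BJ)/def2-SVP in the gas phase is 7.8 kcal/mol higher than counted from the separated molecules. Keep basis-set superposition in mind: with a double-zeta basis, partners that sit close use each other's basis functions, so the complex and the saddle point both come out a few kcal/mol too low relative to the separated molecules.

The next question is what a change of method and basis does while the structures stay fixed. Level after level on the same structures (the saddle point and the minima on both sides, from B3LYP-D3(BJ)/def2-SVP), the barrier in electronic energy above the separated molecules in the gas phase reads 4.7 kcal/mol at B3LYP-D3(BJ)/def2-SVP, 9.4 kcal/mol at B3LYP-D3(BJ)/def2-TZVP, 11.1 kcal/mol at ωB97X-D/def2-TZVP and 10.1 kcal/mol at ωB97M-V/def2-TZVP. Expressed as a shift, with B3LYP-D3(BJ)/def2-SVP as the reference, B3LYP-D3(BJ)/def2-TZVP//B3LYP-D3(BJ)/def2-SVP gives a barrier, counted from the separated molecules, that is 4.7 kcal/mol higher, in electronic energy in the gas phase. Turning to the other functional, with B3LYP-D3(BJ)/def2-SVP as the reference, ωB97X-D/def2-TZVP//B3LYP-D3(BJ)/def2-SVP gives a barrier, counted from the separated molecules, that is 6.4 kcal/mol higher, in electronic energy in the gas phase.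

The step leads to the bicyclic product. The two sides differ by a reaction energy that comes to -46.7 kcal/mol between the separate, relaxed molecules of the two sides, in electronic energy at ωB97M-V/def2-TZVP//B3LYP-D3(BJ)/def2-SVP in the gas phase. The blind forecast of -35.0 kcal/mol for the reaction energy in electronic energy between the separate, relaxed molecules of the two sides at ωB97M-V/def2-TZVP//B3LYP-D3(BJ)/def2-SVP in the gas phase lies 11.7 kcal/mol over the calculated value. The path itself shows a reaction energy that comes to -40.2 kcal/mol between the minima at the two ends of the path, in electronic energy at ωB97M-V/def2-TZVP//B3LYP-D3(BJ)/def2-SVP in the gas phase. The geometry's own method gives a reaction energy that comes to -36.7 kcal/mol between the minima at the two ends of the path, in electronic energy at B3LYP-D3(BJ)/def2-SVP in the gas phase.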